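Two bonds have to be broken in `C[C:6]1=[C:4](Cl)[O:7][C:9](=[O:1])[C:5]1=[O:2]>>C[C:6]([C:4](Cl)=[O:7])=[C:5]=[O:2].[C-:9]#[O+:1]`: O7-C9 and C9-C5, and no bond forms between atoms that were apart. As drawn, from left to right, this step is a loss of carbon monoxide from a furan-2,3-dione to an alpha-oxoketene. Let us read the reactant, `C[C:6]1=[C:4](Cl)[O:7][C:9](=[O:1])[C:5]1=[O:2]`, atom by atom. What is the ring? It has five members, C4, O7, C9, C5 and C6: four carbons and one oxygen. Where is the double bond in that ring? You find it between C6 and C4. C6 carries the methyl group. C4 carries the chlorine and is also bonded to the ring oxygen O7. C9 and C5 are neighbouring carbonyl carbons, with O1 on C9 and O2 on C5. Now look at C9: it stands between O7 and C5, and both of its ring bonds are the ones that break. The unit of C9 and O1 leaves as a separate molecule, `[C-:9]#[O+:1]`, and C9-O1 rises to a triple bond. What remains is an open chain, `C[C:6](=[C:5]=[O:2])[C:4](=[O:7])Cl`. What is new in it? O7 now stands on C4 alone, and O7-C4 rises to a double bond. C4 is now the carbon of an acid chloride and still bears its chlorine. C6-C4 drops to a single bond. C5-C6 rises to a double bond, and C5, now bonded to C6 and O2 alone, is the central carbon of the ketene unit. The methyl group stays on C6. Electronic energies in the gas phase, barriers from the reactant at its lowest located minimum; both levels on geometries from B3LYP-D3(BJ)/def2-SVP. The barrier of this step: 21.7 kcal/mol at B3LYP-D3(BJ)/def2-SVP; 18.6 kcal/mol at B3LYP-D3(BJ)/def2-TZVP; the move, -3.1 kcal/mol. For that change the class's median is -3.4 kcal/mol over 219 steps computed alike; eight of ten lie between -4.3 kcal/mol and -2.9 kcal/mol; this step lies inside that span. What to allow for on a next step of this class computed alike: 0.9 kcal/mol around the barrier at B3LYP-D3(BJ)/def2-SVP with the class's median added, as in eight of ten or more of these steps. For this step too the sum came within the allowance: 18.3 kcal/mol, 0.3 kcal/mol from its barrier at B3LYP-D3(BJ)/def2-TZVP.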